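Which groups sit on the reacting atoms? In `C[SiH:2](C)[C:9](c1ccccc1F)=[O:8]>>C[SiH:2](C)[O:8][C:9]c1ccccc1F`, on the left, Si2 carries two methyl groups and one hydrogen, C9 carries a phenyl ring, and O8 is bound to C9 alone. The ring has a fluorine on the carbon next to the one bound to C9.

As drawn, from left to right, this step is a 1,2-shift of silicon from carbon to oxygen in an acylsilane.

What is the molecule on the left? It is an acylsilane with a carbonyl group at its centre: C9 has a double bond to O8 and single bonds to Si2 and to the ring, and Si2 is the silicon of a dimethylsilyl group.

What is the molecule on the right? O8 stands between Si2 and C9. Si2 has O8 as its fourth neighbour, beside the two methyl groups and the hydrogen. C9 is bound to O8 and to the ring and to nothing else: it bears no hydrogen, and as drawn it is a carbene carbon with no formal charge.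

Which bonds are new and which are gone? Si2-O8 is the new bond on the product side. Si2-C9 is lost. C9-O8 drops to a single bond.

A reaction energy is the difference between the reactant and the product, each at its lowest located minimum; all energies are electronic energies in the gas phase; both levels are run on one set of geometries, from B3LYP-D3(BJ)/def2-SVP.

The reaction energy of this step is 30.1 kcal/mol at B3LYP/def2-SVP, 32.4 kcal/mol at B3LYP-D3(BJ)/def2-SVP: the reaction energy shifts by +2.3 kcal/mol.

For this class (105 counted steps), the median shift is +1.8 kcal/mol and eight of ten fall between +0.9 kcal/mol and +2.8 kcal/mol; among those counted, this step lies inside that span.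

On a further step of the class, the reaction energy at B3LYP-D3(BJ)/def2-SVP is estimated as the one at B3LYP/def2-SVP plus 1.8 kcal/mol, usually to within 1.0 kcal/mol, that span's farthest reach from its median; that margin is on the change of level alone.

On this step: 30.1 kcal/mol plus 1.8 kcal/mol gives 31.9 kcal/mol; at B3LYP-D3(BJ)/def2-SVP the calculation gives 32.4 kcal/mol; the two values lie 0.5 kcal/mol apart, inside the margin.

How often such an estimate holds was counted on some computed cases of the class; for further cases it may hold less often.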